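What the forecaster could see was the pair of structures and the bonds that change, and it could see no number of the calculation. A synthetic chemist reading this result starts from the same drawing: `C[Si](C)(C)/[CH:3]=[CH:8]/[CH2:5][B:7](Cl)Cl>>C[Si](C)(C)[C@H:3]([CH:8]=[CH2:5])[B:7](Cl)Cl`. As drawn, from left to right, this step is a 1,3-borotropic shift of an allylboron compound. On the left, boron carries two chlorines and sits on the methylene carbon C5, while the double bond joins C8 to C3, the carbon that bears the trimethylsilyl group. On the right, boron sits on C3, right beside silicon, and the double bond has moved out to join C5 to C8, which leaves a terminal alkene. So B7-C3 forms and B7-C5 breaks in the same step, while C8-C3 drops to a single bond and C5-C8 rises to a double bond. Silicon stays on C3 throughout, and both chlorines stay on boron.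

The forecaster pictured boron bridging the two end carbons of the allyl unit through its empty p orbital. It reasoned that this orbital would make such a bridge cheap. It expected the two chlorines to feed lone-pair electrons into the same orbital, and it reasoned that this would make the bridge cost more than with alkyl groups on boron. The forecaster argued that the silyl group on C3 would slightly favour the new bond there. The forecaster judged that these effects would give a barrier it could put one figure on. It expected a nearly symmetric transition state with both boron-carbon bonds stretched, and it expected B7-C3 to be somewhat longer than B7-C5. It concluded that both bonds would be about half made and half broken, and it judged the transition state central.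

The energy of the step comes next. Unless something else is named, an energy here is an enthalpy at ωB97M-V/def2-TZVP on geometries from B3LYP-D3(BJ)/def2-SVP in the gas phase, and a barrier is counted from the reactant at its lowest located minimum. For this shift of boron the calculation arrives at an 18.1 kcal/mol barrier in enthalpy above the reactant at its lowest located minimum at ωB97M-V/def2-TZVP//B3LYP-D3(BJ)/def2-SVP in the gas phase. The blind forecast of 17.0 kcal/mol for the barrier in enthalpy above the reactant at its lowest located minimum at ωB97M-V/def2-TZVP//B3LYP-D3(BJ)/def2-SVP in the gas phase was 1.1 kcal/mol too low, which counts as a hit. Setting the two ends of the step against each other gives a reaction energy in enthalpy between the separate, relaxed molecules of the two sides at ωB97M-V/def2-TZVP//B3LYP-D3(BJ)/def2-SVP in the gas phase that comes to -4.9 kcal/mol. The path runs in one stage.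

The two boron-carbon bonds are the next thing to look at, beginning with the one being lost. The starting structure has B7-C5 measuring 1.57 Å at the reactant end of the path, and the saddle point has B7-C5 measuring 1.84 Å at the transition state. The forecast of 2.10 Å for B7-C5 was 0.26 Å too long. Now the new bond on the other side of boron. The finished molecule has B7-C3 measuring 1.54 Å at the product end of the path, and the saddle point has B7-C3 measuring 1.77 Å at the transition state. The forecast of 2.25 Å for B7-C3 was 0.48 Å too long. Side by side, B7-C3 at the transition state, 1.77 Å, is shorter than B7-C5, 1.84 Å. The forecast that B7-C3 would be the longer of the two does not hold.

Lengths give only part of what a chemist wants from the saddle point, and the electrons come next. The charges are IAO charges and the bond orders are of Wiberg's kind, in the IAO basis, at B3LYP-D3(BJ)/def2-SVP. For boron the calculation has B7 with a charge of 0.20 e at the reactant end of the path and B7 with a charge of 0.14 e at the transition state. The carbon that gives up boron has C5 with a charge of -0.40 e at the reactant end of the path and C5 with a charge of -0.31 e at the transition state. The carbon that takes boron on has C3 with a charge of -0.43 e at the reactant end of the path and C3 with a charge of -0.47 e at the transition state. Inside the allyl chain, the saddle point shows a C5-C8 bond order of 1.31 and a C8-C3 bond order of 1.23. Around boron it shows a B7-C3 bond order of 0.64 and a B7-C5 bond order of 0.57.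

How far has each of these two bonds come? B7-C3 has made 58% of its change in bond order, and B7-C5 has made 43% of its change in bond order. At the transition state, B7-C3 is further along than B7-C5. On average the two forming and breaking bonds stand at 50% of their change in bond order at the transition state. The blind forecast that the transition state would be central holds: the transition state is central.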